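In `CO[CH:1]=[C:9]=O.CO[C:4](OC)=[CH2:3]>>CO[C@H:1]1[C:9](=O)[CH2:3][C:4]1(OC)OC`, one methoxy group sits on C1 and two methoxy groups sit on C4. As drawn, from left to right, this step is a [2+2] cycloaddition of a ketene with an alkene to a cyclobutanone. Two molecules stand on the left. The ketene, `CO[CH:1]=[C:9]=O`, has C9 at its centre, doubly bonded to C1 on one side and to its oxygen on the other, and C1 also carries one hydrogen. The alkene, `[CH2:3]=[C:4](OC)OC`, has a terminal methylene carbon, C3, doubly bonded to C4, and C4 carries no hydrogen. One molecule stands on the right, `CO[C@H:1]1[C:9](=O)[CH2:3][C:4]1(OC)OC`, with a four-membered ring whose atoms are C1, C9, C3 and C4. The new bond C1-C4 links the two carbons that bear methoxy groups. The new bond C9-C3 links the central carbon of the ketene to the methylene carbon of the alkene. C1-C9 drops to a single bond, and C3-C4 drops to a single bond. In the product, C9 is the carbonyl carbon of the ring, with C1 and C3 as its ring neighbours. C1 is the one stereocentre as drawn. The geometries come from B3LYP-D3(BJ)/def2-SVP and stay the same at both levels; each reaction energy is taken between the separate, relaxed molecules of the two sides; all energies are electronic energies in the gas phase. At M06-2X/def2-TZVP this step's reaction energy is -33.6 kcal/mol; at ωB97M-V/def2-TZVP it is -36.5 kcal/mol: the reaction energy shifts by -2.9 kcal/mol. Over 85 counted steps of this class, the shift has a median of -2.9 kcal/mol, eight of ten from -3.6 kcal/mol to -2.5 kcal/mol; this step, one of those counted, lies inside that span. On a further step of the class, take 2.9 kcal/mol off its reaction energy at M06-2X/def2-TZVP to estimate the one at ωB97M-V/def2-TZVP, with a margin of 0.7 kcal/mol (how far that span reaches from its median); the margin is on the shift between the two levels alone, not on how accurate either level is. Worked on this step, -33.6 kcal/mol less 2.9 kcal/mol makes -36.5 kcal/mol: the value at ωB97M-V/def2-TZVP, to the tenth.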